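Exam question: how high is the barrier of the step `C[S@@:6](=[O:1])[S:8][CH:3](C1CC1)C1CC1>>C[S:6][OH:1].C1CC1[C:3](C1CC1)=[S:8]` at each of several levels of theory, with the geometries held fixed?

H3-O1 has to form, while H3-C3 and S8-S6 have to break. Read off the reactant, C3 carries H3 and two cyclopropyl rings, S8 links C3 to S6, and S6 carries a methyl group and O1. Two molecules come out of the step. One is `C[S:6][OH:1]`, with the former H3 now on O1. The other is `[S:8]=[C:3](C1CC1)C1CC1`, with its two cyclopropyl rings still on C3. Comparing the drawn sides, C3-S8 rises to a double bond and S6-O1 drops to a single bond. As drawn, from left to right, this step is a syn elimination of a thiosulfinate over five centres, giving a thiocarbonyl compound and a sulfenic acid. In the calculation, the reacting atoms at the saddle point form a ring of five atoms: H3, C3, S8, S6 and O1.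

The saddle point and the minima on both sides were optimised at B3LYP-D3(BJ)/def2-SVP, and every other level named here is a single point on those geometries. Which barrier does each level assign to this saddle point, and which reaction energy? How far does each barrier lie from the one at the level of the geometries?

Here the level is B3LYP-D3(BJ)/def2-SVP in the gas phase, energies are told in electronic energy and a barrier is measured from the reactant at its lowest located minimum, save where something else is named. The starting figure is a barrier that comes to 13.3 kcal/mol above the reactant at its lowest located minimum, in electronic energy at B3LYP-D3(BJ)/def2-SVP in the gas phase. A change of basis set alone brings a barrier that comes to 17.5 kcal/mol above the reactant at its lowest located minimum, in electronic energy at B3LYP-D3(BJ)/6-31G(d)//B3LYP-D3(BJ)/def2-SVP in the gas phase. A single point with another functional and another basis set yields a barrier that comes to 25.4 kcal/mol above the reactant at its lowest located minimum, in electronic energy at M06-2X/def2-TZVP//B3LYP-D3(BJ)/def2-SVP in the gas phase. The next such single point returns a barrier that comes to 23.1 kcal/mol above the reactant at its lowest located minimum, in electronic energy at PBE0-D3(BJ)/def2-TZVP//B3LYP-D3(BJ)/def2-SVP in the gas phase. The series closes with a barrier that comes to 21.6 kcal/mol above the reactant at its lowest located minimum, in electronic energy at ωB97X-D/6-311+G(d,p)//B3LYP-D3(BJ)/def2-SVP in the gas phase.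

What separates the two sides of the step in energy? The series opens here with a 3.9 kcal/mol reaction energy between the separate, relaxed molecules of the two sides, in electronic energy at B3LYP-D3(BJ)/def2-SVP in the gas phase. The change of basis set alone brings a 4.9 kcal/mol reaction energy between the separate, relaxed molecules of the two sides, in electronic energy at B3LYP-D3(BJ)/6-31G(d)//B3LYP-D3(BJ)/def2-SVP in the gas phase. The next single point yields an 8.7 kcal/mol reaction energy between the separate, relaxed molecules of the two sides, in electronic energy at M06-2X/def2-TZVP//B3LYP-D3(BJ)/def2-SVP in the gas phase. After it stands a 15.2 kcal/mol reaction energy between the separate, relaxed molecules of the two sides, in electronic energy at PBE0-D3(BJ)/def2-TZVP//B3LYP-D3(BJ)/def2-SVP in the gas phase. The series closes with a 1.6 kcal/mol reaction energy between the separate, relaxed molecules of the two sides, in electronic energy at ωB97X-D/6-311+G(d,p)//B3LYP-D3(BJ)/def2-SVP in the gas phase.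

There remains the distance of each barrier from the starting figure, taken in the same order. With the basis set changed, from B3LYP-D3(BJ)/def2-SVP to B3LYP-D3(BJ)/6-31G(d)//B3LYP-D3(BJ)/def2-SVP the barrier, counted from the reactant at its lowest located minimum, rises by 4.2 kcal/mol; both barriers are in electronic energy in the gas phase. For the next single point, from B3LYP-D3(BJ)/def2-SVP to M06-2X/def2-TZVP//B3LYP-D3(BJ)/def2-SVP the barrier, counted from the reactant at its lowest located minimum, rises by 12.1 kcal/mol; both barriers are in electronic energy in the gas phase. Third in the series, from B3LYP-D3(BJ)/def2-SVP to PBE0-D3(BJ)/def2-TZVP//B3LYP-D3(BJ)/def2-SVP the barrier, counted from the reactant at its lowest located minimum, rises by 9.8 kcal/mol; both barriers are in electronic energy in the gas phase. Finally, from B3LYP-D3(BJ)/def2-SVP to ωB97X-D/6-311+G(d,p)//B3LYP-D3(BJ)/def2-SVP the barrier, counted from the reactant at its lowest located minimum, rises by 8.3 kcal/mol; both barriers are in electronic energy in the gas phase.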